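`[Ru:1]<-1(=[CH:4]c2ccc(F)cc2)(<-[C]2N(C(C)=C(C)N2C)C)([Cl:5])([Cl:2])<-[CH2:3]=[CH:6]1Cn1ccc(-c2cc(ccc2OC)Br)n1`

The organic partner is an alkene, C3-C6, held side-on on Ru1. C3 is a bare terminal methylene. C6 carries a methylene arm to a pyrazole nitrogen, and the pyrazole bears a bromo-methoxyphenyl group. I write the step out, from alkene complex to ruthenacyclobutane: `[Ru:1]<-1(=[CH:4]c2ccc(F)cc2)(<-[C]2N(C(C)=C(C)N2C)C)([Cl:5])([Cl:2])<-[CH2:3]=[CH:6]1Cn1ccc(-c2cc(ccc2OC)Br)n1>>[Ru:1]1([Cl:2])([C@@H:4]([CH2:3][C@H:6]1Cn1nc(-c2cc(Br)ccc2OC)cc1)c1ccc(cc1)F)([Cl:5])<-[C]1N(C(C)=C(N1C)C)C`.

What happens here is a cycloaddition of a bound alkene to a ruthenium-carbon double bond. I look at the metal next. Ru1 holds C4 by a double bond, and C4 carries one hydrogen and a fluorophenyl group. At the start Ru1 carries a tetramethyl imidazolylidene carbene and two chloride ligands. In the drawing, the pyrazole arm has no bond to Ru1. It rides along on C6. Now I follow the moving atoms. In the drawing C4-C3 forms; the side-on hold of the alkene gives way to a bond from C6 to Ru1. Ru1, C4, C3 and C6 make up the ring of the product. It is not drawn, but at the end C3 is in contact with Ru1.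

The drawing leaves me questions. How far has C4-C3 come at the transition state? Does the alkene bond C6-C3 stretch? What happens to Ru1-C4? What happens to the angle C4-Ru1-C6? Do the chlorides stay opposite each other? What does the climb cost, and where does the step end?

Energies and coordinates were computed with the neural network potential OrbMol v2; OrbMol v2 aims to copy ωB97M-V/def2-TZVPD, and a small network taught at this level on like steps corrected both geometries and energies. The complex was treated as a singlet throughout. I start with the forming bond. C4-C3 passes from 2.05 Å in the transition structure to 1.60 Å at the end. I turn to the old alkene bond. At the start C6-C3 is 1.36 Å, at the saddle point 1.42 Å, at the end 1.57 Å. I check the old carbene bond. Ru1-C4 goes from 1.83 Å at the start to 1.86 Å at the saddle and to 1.95 Å at the end. Now the ring atoms on the metal. Ru1-C6 is 2.10 Å at the saddle and 1.95 Å at the end. At the transition state Ru1-C3 is 2.25 Å, at the end 2.21 Å. I finish the shape with the angles. At the start the angle C4-Ru1-C6 is 112°, at the saddle point 96°, at the end 88°. The angle Cl2-Ru1-Cl5 is 170° at the start, 170° in the transition state and 174° at the end.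

Now the energies.

The scale is gas-phase electronic energy, from the starting minimum. I read off a climb of 2.4 kcal/mol to the saddle point.

A single initial conformer lies behind the barrier. The step ends 1.2 kcal/mol below its start. I note a barrier of 3.6 kcal/mol for the way back. Zero-point energy is left out of the electronic energies. One barrier of the step, forward or back, lies near the error of the method.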